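How high is the barrier for this single step, and how long is the new bond at its transition state?

The reaction as drawn: `FC(F)(F)c1cc(N(C[CH:3]=[CH2:7])C(c2sccc2)=O)[c:4]c(c1)NCc1sccc1>>C1N(c2cc(cc(NCc3sccc3)[c:4]2[C@H:3]1[CH2:7])C(F)(F)F)C(=O)c1cccs1`

The drawing shows a five-membered ring closure by an aryl radical onto an allyl group.

Reading the reactant: C4 is a carbon of the benzene ring with an open valence and no hydrogen. Its two neighbours on that ring carry the amide nitrogen and the secondary amine, whose nitrogen bears a thienylmethyl group. Opposite C4 on the same ring sits the trifluoromethyl group. The amide nitrogen also carries a thiophene-bearing carbonyl and the allyl group, and within the allyl group C3 and C7 share the double bond, with C7 as the terminal carbon.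

Bond count: one bond forms, C3-C4, and none breaks as drawn. C7-C3 drops to a single bond, and in the product C7 is a methylene end with the open valence.

Open questions for these notes: how close do C3 and C4 stand at the transition state, and how much has the length of the alkene bond changed there?

The computed structure shows a C3-C4 distance of 2.27 Å at the saddle point, set beside C3-C4 measuring 1.52 Å at the product end. For the alkene carbons, the three pictures show a C7-C3 distance of 1.32 Å at the path's reactant end, C7-C3 at 1.35 Å at the transition state and C7-C3 at 1.48 Å at the path's end.

Now the energetics: barriers start from the path's first minimum, as gas-phase electronic energy. Behind both energies and geometries stands OrbMol v2 (a neural network potential). The closure needs a 4.0 kcal/mol barrier. The balance of the step is a -31.3 kcal/mol reaction energy from start to end of the path. One starting conformer underlies the barrier. The potential aims to copy ωB97M-V with def2-TZVPD.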